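What has to happen to the bonds in `CCCc1ccc(-[c:1]2[n:5][n:4][n:7](C)[n:8]2)cc1>>CCCc1ccc([C:1]#[N+:8][N-:7]C)cc1.[N:5]#[N:4]`, and how high is the barrier for it?

C1-N5 and N7-N4 are the two bonds that have to break. The bonds to be made are multiple bonds on links already present in the reactant, C1-N8 and N4-N5. As drawn, from left to right, this step is a loss of dinitrogen from a 2,5-disubstituted tetrazole to a nitrile imine.

Start with the reactant, `CCCc1ccc(-[c:1]2[n:5][n:4][n:7](C)[n:8]2)cc1`. Its five-membered ring holds one carbon, C1, and four nitrogens, N5, N4, N7 and N8, linked in that order and back to C1. C1 carries a benzene ring, and that benzene ring has a propyl chain at the para position. N7 carries a methyl group. N5, N4 and N8 carry no substituent, and the reactant has no formal charges. The two substituted ring atoms, C1 and N7, are therefore joined on one side through N8 alone and on the other through the pair N5 and N4.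

The propyl chain and the benzene ring take no part in the bond changes as drawn. Breaking C1-N5 and N7-N4 takes the pair N5 and N4 out of the ring and leaves an open chain running from C1 through N8 to N7. The pair departs as `[N:5]#[N:4]`, a neutral molecule with a triple bond between N5 and N4. The other product is `CCCc1ccc([C:1]#[N+:8][N-:7]C)cc1`, also neutral overall: C1 now bears the benzene ring and a triple bond to N8, N8 bears a formal positive charge, and N7 bears a formal negative charge beside its methyl group.

The geometries come from B3LYP-D3(BJ)/def2-SVP; the barriers, electronic energies in the gas phase, count from the minimum at the reactant end of the path. The barrier of this step: 44.0 kcal/mol at B3LYP-D3(BJ)/def2-SVP; 51.6 kcal/mol at ωB97M-V/def2-TZVP; the move, +7.6 kcal/mol. The 55 steps of its class computed alike show +7.6 kcal/mol in the median for that change, eight of ten between +7.3 kcal/mol and +7.9 kcal/mol: this step lies inside that span. For a next step of this class computed alike: add the class's median to the barrier at B3LYP-D3(BJ)/def2-SVP and allow for 0.3 kcal/mol: in eight of ten or more of these steps the sum lay that near the barrier at ωB97M-V/def2-TZVP. On this step itself 44.0 kcal/mol with the median added gives 51.6 kcal/mol, 0.0 kcal/mol from the 51.6 kcal/mol at ωB97M-V/def2-TZVP: within that allowance; without the median added the miss is 7.6 kcal/mol; this step is itself among the 55 steps counted.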